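The bonds to make and break can be read straight off the drawing, `C=C/[CH:7]=[C:6](N(C)C)\[CH:3]=[CH:9]/[CH3:1]>>C=C[CH2:7]/[C:6](N(C)C)=[CH:3]\[CH:9]=[CH2:1]`: H1-C7 forms and H1-C1 breaks. As drawn, from left to right, this step is a [1,5]-sigmatropic hydrogen shift.

Now the skeleton around those two bonds. C1 starts as a methyl carbon at one end of the chain C1, C9, C3, C6, C7. C6 carries the dimethylamino group and C7 carries a vinyl group. H1 leaves C1 and ends up on C7, and the double bonds in between have to shift. C1-C9 and C3-C6 each rise to a double bond, while C9-C3 and C6-C7 each drop to a single bond. The product keeps the dimethylamino group on C6 and has a terminal methylene at C1.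

The saddle point of this shift and the minima on both sides were optimised at B3LYP-D3(BJ)/def2-SVP in the gas phase, and every other level here is a single point on those structures. Before planning anything around this step, I want answers to some plain questions. How high is the barrier? How much does that number differ from level to level on the same structures? And what does each level give for the reaction energy?

Unless something else is named, an energy here is an electronic energy at B3LYP-D3(BJ)/def2-SVP in the gas phase and a barrier is counted from the reactant at its lowest located minimum. For this hydrogen shift the calculation arrives at a barrier of 37.0 kcal/mol above the reactant at its lowest located minimum, in electronic energy at B3LYP-D3(BJ)/def2-SVP in the gas phase. The next single point changes the basis set alone and comes to a barrier of 38.9 kcal/mol above the reactant at its lowest located minimum, in electronic energy at B3LYP-D3(BJ)/def2-TZVP//B3LYP-D3(BJ)/def2-SVP in the gas phase. The last single point swaps both functional and basis set and gives a barrier of 40.9 kcal/mol above the reactant at its lowest located minimum, in electronic energy at M06-2X/6-31G(d)//B3LYP-D3(BJ)/def2-SVP in the gas phase.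

Now the other end of the step: where does the product lie against the reactant? The optimisation level itself has a reaction energy of 5.2 kcal/mol between the reactant and the product, each at its lowest located minimum, in electronic energy at B3LYP-D3(BJ)/def2-SVP in the gas phase. The basis set change gives a reaction energy of 4.8 kcal/mol between the reactant and the product, each at its lowest located minimum, in electronic energy at B3LYP-D3(BJ)/def2-TZVP//B3LYP-D3(BJ)/def2-SVP in the gas phase. The remaining single point gives a reaction energy of 5.1 kcal/mol between the reactant and the product, each at its lowest located minimum, in electronic energy at M06-2X/6-31G(d)//B3LYP-D3(BJ)/def2-SVP in the gas phase.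

How far apart do the barriers stand, level by level? Going from B3LYP-D3(BJ)/def2-SVP to B3LYP-D3(BJ)/def2-TZVP//B3LYP-D3(BJ)/def2-SVP, in electronic energy in the gas phase, raises the barrier, counted from the reactant at its lowest located minimum, by 1.9 kcal/mol. For the remaining single point, going from B3LYP-D3(BJ)/def2-SVP to M06-2X/6-31G(d)//B3LYP-D3(BJ)/def2-SVP, in electronic energy in the gas phase, raises the barrier, counted from the reactant at its lowest located minimum, by 3.9 kcal/mol.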